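How do I read the step `Fc1cc(F)cc(/[CH:8]=[CH:9]/[CH2:5][N:4]=[N+:6]=[N-:3])c1>>Fc1cc(F)cc([C@@H:8]([N:3]=[N+:6]=[N-:4])[CH:9]=[CH2:5])c1`, and how high is its barrier?

Begin with the two bonds that have to change outright: N3-C8 forms and N4-C5 breaks. As drawn, from left to right, this step is a [3,3]-sigmatropic shift of an allylic azide (Winstein rearrangement).

Now let us read the reactant along its chain. At one end lies a benzene ring with a fluorine atom at each of the two positions meta to the carbon that carries C8. C8 bears that ring and one hydrogen, and it is joined to C9 by a double bond drawn trans. C9 also bears one hydrogen and is joined by a single bond to C5, a methylene carbon. C5 holds the azide group through N4. The azide group is a row of three nitrogen atoms: N4, then N6 in the middle with a formal positive charge, then N3 at the outer end with a formal negative charge.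

Look at the two atoms that must meet, N3 and C8. They stand at opposite ends of this chain, and joining them gives the new N3-C8 bond, while the N4-C5 bond is lost. In the carbon chain, C5-C9 rises to a double bond and C9-C8 drops to a single bond. N3-N6 and N6-N4 are drawn as double bonds on both sides of the arrow.

In the product, C8 is a stereocentre drawn with one configuration, bearing the ring, one hydrogen, C9 and N3. C5 is now a terminal methylene carbon, and the formal negative charge stands on N4.

On geometries from B3LYP-D3(BJ)/def2-SVP throughout: electronic energies in the gas phase, with barriers from the reactant at its lowest located minimum. At B3LYP-D3(BJ)/def2-SVP this step's barrier is 25.8 kcal/mol, at ωB97M-V/def2-TZVP 28.3 kcal/mol: a move by +2.5 kcal/mol. The class's own record, 46 steps computed alike: a median move of +2.6 kcal/mol, eight of ten from +2.3 kcal/mol to +3.3 kcal/mol: this step lies inside that span. Add the class's median to a barrier at B3LYP-D3(BJ)/def2-SVP: in eight of ten or more of these steps the sum lay within 0.7 kcal/mol of the barrier at ωB97M-V/def2-TZVP; on a next step of the class allow for as much. For this step the sum is 28.4 kcal/mol and the barrier at ωB97M-V/def2-TZVP 28.3 kcal/mol: 0.1 kcal/mol apart, within the allowance; without the median added the miss is 2.5 kcal/mol; this step is one of the 46 steps counted.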